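The case is a hexadiene skeleton that rearranges into itself, and its structure as drawn is the place to begin: `C[Si](C)(C)[C:1]([CH2:4][CH2:2][CH:5]=[CH2:8])=[CH2:7]`. A trimethylsilyl group sits on C1, an inner alkene carbon that is double-bonded to the methylene end C7 and single-bonded to the methylene C4. C4 is joined to a second methylene, C2, which is attached to C5, and C5 is double-bonded to the terminal methylene C8. Silicon is therefore one bond away from the chain of reacting atoms, and C1 is the only one of the six that carries a substituent other than hydrogen.

The product, `C[Si](C)(C)[C:1](=[CH2:4])[CH2:7][CH2:8][CH:5]=[CH2:2]`, has the same connectivity with the roles of the atoms exchanged. The two terminal methylene carbons are joined, so that C8-C7 forms, and the link between the two saturated carbons, C2-C4, breaks. Around them the double bonds shift: C5-C2 rises to a double bond and C4-C1 rises to a double bond, whereas C8-C5 drops to a single bond and C1-C7 drops to a single bond. The six reacting atoms close a ring of six in the transition state, and the calculation finds that ring in the boat shape.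

Three questions remain open once the drawing has been read. How high is the barrier for an exchange in which reactant and product are the same compound? Where along the path does the transition state lie? How do the lengths and bond orders of C8-C7 and C2-C4 stand near either end of the stretch in which the bonds change?

Two conventions come before any figure. For the bonding, bond orders are Wiberg bond orders in the IAO basis and charges are IAO charges. For the energies, unless something else is named, an energy here is an electronic energy at B3LYP-D3(BJ)/def2-SVP in the gas phase, and a barrier is counted from the minimum at the reactant end of the path.

Near the reactant end, the things to look at are the distance between the two methylene ends and the link between the two saturated carbons. The calculation gives this: 4% into the stretch of the path in which the bonds change, the electronic energy at B3LYP-D3(BJ)/def2-SVP in the gas phase stands at 18.8 kcal/mol above the minimum at the reactant end of the path; C8-C7 is 2.62 Å long (bond order 0.04), C2-C4 is 1.69 Å long (0.90).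

What to look at next is the top of the profile and its position. On the form of the profile, the path has a single stage. On position, the transition state lies at 50% of the stretch of the path in which the bonds change, and judged by how far the bond changes have come, the transition state is central. The calculation gives for the climb a barrier of 39.4 kcal/mol in electronic energy above the minimum at the reactant end of the path at B3LYP-D3(BJ)/def2-SVP in the gas phase. On the same geometries, the second method gives a barrier of 46.3 kcal/mol in electronic energy above the minimum at the reactant end of the path at ωB97M-V/def2-TZVP//B3LYP-D3(BJ)/def2-SVP in the gas phase.

For the progress of each of the two sigma bonds the calculation supplies one marker apiece: C2-C4 is half changed at 44% of the stretch of the path in which the bonds change, and C8-C7 is half changed at 56% of that stretch.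

What remains is the product end, where the same two distances are read again, now with silicon's carbon C1 as part of a new double bond of the drawing. According to the calculation, 95% into the stretch of the path in which the bonds change, the electronic energy at B3LYP-D3(BJ)/def2-SVP in the gas phase stands at 18.8 kcal/mol above the minimum at the reactant end of the path; C8-C7 is 1.69 Å long (bond order 0.90), C2-C4 is 2.62 Å long (0.04).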